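Student: In `C[C:1](=O)[C@H:2]1C[NH:3][C:4]1=O>>C[C:1](=O)[NH:3]C[CH:2]=[C:4]=O`, which bonds change when the acetyl group goes over to nitrogen, and what does that cost?

Tutor: Look at the ring of four atoms in which the bonds change: C1, C2, C4 and N3. In the reactant `C[C:1](=O)[C@H:2]1C[NH:3][C:4]1=O`, C2 is a carbon of the four-membered lactam ring. It carries the acetyl group through C1, and it is bonded to the lactam carbonyl carbon C4, which in turn is bonded to N3. N3 bears one hydrogen and a methylene group, and that methylene group is the fourth member of the lactam ring, joined to C2. In the product `C[C:1](=O)[NH:3]C[CH:2]=[C:4]=O` the lactam ring is open. Read the changes off the two drawings. N3-C1 forms, which makes the acetyl group part of an amide. C2-C1 breaks. N3-C4 breaks. C2-C4 rises to a double bond, and with the carbonyl oxygen on C4 that gives a ketene end. The methylene group keeps both its neighbours, C2 and N3.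

Three questions are open. How long are the forming and breaking bonds at the saddle point? Which of them has changed furthest there? Does the saddle point look like one side or the other?

On the distances, the calculation gives lengths of 1.89 Å for N3-C1 and 2.25 Å for C2-C1 and 1.56 Å for N3-C4 at the transition state. A word on terms comes next: by bond order is meant the Wiberg bond order in the IAO basis, by charge the IAO charge, at B3LYP-D3(BJ)/def2-SVP on the data set's geometries. For the acetyl carbon and its two partners the calculation finds a C2-C1 bond order of 0.34 at the transition state and an N3-C1 bond order of 0.46. Comparing the two breaking bonds, the bond order of N3-C4 at the transition state, 0.79, is larger than that of C2-C1, 0.34. Counted as shares of each bond's own change, C2-C1 has made 65% of its change in bond order at the transition state, while N3-C1 has made 39% of its change in bond order, and N3-C4 has made 35% of its change in bond order. For the two bonds at nitrogen, at the transition state, N3-C1 and N3-C4 are about equally far along. The bond that turns into the ketene double bond shows a C2-C4 bond order of 1.22 at the transition state. On the third question, the three forming and breaking bonds have made 46% of their change in bond order on average, and this is a central transition state.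

Now the energies, and a note on how they are counted: what follows is electronic energy at B3LYP-D3/TZVP in the gas phase wherever nothing else is named, with each barrier counted from the reactant as the data set optimised it on its own. The energies are the RGD1 data set's own, at B3LYP-D3/TZVP; the set assigned the saddle point to this reaction with a trained classifier and reports no path followed from it at a DFT level; bond orders and charges are ours, at B3LYP-D3(BJ)/def2-SVP on the data set's geometries. How high is the climb? The calculation gives a barrier in electronic energy at B3LYP-D3/TZVP in the gas phase (above the reactant as the data set optimised it on its own) that comes to 66.3 kcal/mol. How do lactam and ketene compare? The calculation gives a reaction energy of 0.7 kcal/mol in electronic energy at B3LYP-D3/TZVP in the gas phase (between the molecules of the two sides, each as the data set optimised it on its own). For the way back, ketene to lactam, it gives a reverse barrier of 65.5 kcal/mol in electronic energy at B3LYP-D3/TZVP in the gas phase (above the product as the data set optimised it on its own).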